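At the reactant end of the path the two partners are still two molecules, and every bond stands as drawn in them. One is `C/[N+:5]([O-:8])=[CH:3]/C1CC1`. N5 carries a methyl group and a formal positive charge, O8 is bonded to N5 and carries a formal negative charge, and C3, doubly bonded to N5, bears the cyclopropyl group. The other is `C[C:2](CC#N)=[CH2:4]`. C4 is a bare methylene end, doubly bonded to C2, and C2 bears a methyl group and a methylene arm that ends in a cyano group.

Drawn as one line, the step is `C/[N+:5]([O-:8])=[CH:3]/C1CC1.C[C:2](CC#N)=[CH2:4]>>C[N:5]1[O:8][CH2:4][C@@:2](C)(CC#N)[C@H:3]1C1CC1`. As drawn, from left to right, this step is a 1,3-dipolar cycloaddition of a nitrone to an alkene.

Reading the drawing, two bonds form: C3-C2 and O8-C4. C3-N5 drops to a single bond, and C2-C4 drops to a single bond. The drawn product, `C[N:5]1[O:8][CH2:4][C@@:2](C)(CC#N)[C@H:3]1C1CC1`, holds a new five-membered ring with a nitrogen and an oxygen next to each other. N5 keeps its methyl group, C3 keeps the cyclopropyl group, and C2 ends up with four carbon neighbours. The formal charges on N5 and O8 are gone. The calculation follows the path through the endo transition state. Anyone planning this step wants to know where the top of the path lies, how high it stands, and how the two new bonds share the work.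

The setting, unless another is named: electronic energy, B3LYP-D3(BJ)/def2-SVP, the gas phase, with a barrier measured from the complex of the two partners. By bond order is meant the Wiberg bond order in the IAO basis, by charge the IAO charge. Take the two pairs of atoms that have to join, C3 with C2 and O8 with C4. 4% of the way along the stretch of the path in which the bonds change, the electronic energy at B3LYP-D3(BJ)/def2-SVP in the gas phase lies 12.6 kcal/mol above the complex of the two partners; C3-C2 measures 2.78 Å (bond order 0.05), O8-C4 measures 2.49 Å (0.07).

Where does the transition state lie? The transition state comes at 53% of the stretch of the path in which the bonds change. How high is the climb to it? The calculation gives a 25.6 kcal/mol barrier in electronic energy above the complex of the two partners at B3LYP-D3(BJ)/def2-SVP in the gas phase. Beside that stands a 28.1 kcal/mol barrier in electronic energy above the complex of the two partners at ωB97M-V/def2-TZVP//B3LYP-D3(BJ)/def2-SVP in the gas phase.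

How far have the two forming bonds come at that point? Early or late is judged here by the bond orders: on average the two forming bonds have come 43% of their way at the transition state (early under 40%, late over 60%), which makes it central; the place on the way, in per cent of the stretch, is a second measure. Which of C3-C2 and O8-C4 has come further at the transition state? At the transition state, O8-C4 and C3-C2 are about equally far along. And along the path, do these two bonds change one after the other, or together? Along the path O8-C4 and C3-C2 change together.

On the other side of the transition state, C3-C2 and O8-C4 are again the bonds to read. 97% of the way along the stretch of the path in which the bonds change, the electronic energy at B3LYP-D3(BJ)/def2-SVP in the gas phase lies 1.1 kcal/mol below the complex of the two partners; C3-C2 measures 1.70 Å (bond order 0.88), O8-C4 measures 1.54 Å (0.90). At 97% of that stretch the path is not yet at its end: the energy there lies 9.3 kcal/mol above the minimum at the product end of the path. For the whole step the calculation gives a reaction energy that comes to -10.4 kcal/mol in electronic energy between the minima at the two ends of the path at B3LYP-D3(BJ)/def2-SVP in the gas phase.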